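Which bonds have to be made and broken in `COC(=O)[C:6]1=[C:9](OC(C)=O)[C@H:5]2[CH:1]=[CH:11][C@@H:4]1[CH2:2][CH2:7]2>>COC(=O)[c:6]1[c:9](OC(C)=O)[cH:5][cH:1][cH:11][cH:4]1.[CH2:2]=[CH2:7]`? As drawn, from left to right, this step is a retro-Diels-Alder loss of an alkene from a bicyclooctadiene to an arene. Two bonds break, C5-C7 and C4-C2, and no bond forms between atoms that were apart in the reactant.

What are you looking at on the left? Two bridgehead carbons, C4 and C5, each carry one hydrogen, and three bridges of two carbons each join them. One bridge is the double bond between C6 and C9: C6 is attached to C4 and carries the methyl ester group, while C9 is attached to C5 and carries the acetoxy group. Another bridge is the double bond between C1 and C11, with one hydrogen on each carbon, C1 attached to C5 and C11 attached to C4. The remaining bridge is the saturated one, the two methylene carbons C2 and C7.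

What happens to that saturated bridge? C5-C7 breaks and C4-C2 breaks, and these are its only two links to the bridgeheads. C2-C7 rises to a double bond. These two carbons are the ethene among the products, `C=C`.

And the bridgeheads? C5-C9 and C5-C1 gain double-bond character, and so do C6-C4 and C4-C11. C9-C6 and C11-C1, drawn as double bonds on the left, become bonds of the new ring.

What is new in `COC(=O)[c:6]1[cH:4][cH:11][cH:1][cH:5][c:9]1OC(C)=O` is a benzene ring of C4, C6, C9, C5, C1 and C11, with the ester group on C6, the acetoxy group on its neighbour C9, and one hydrogen on each of C1, C4, C5 and C11.

Both barriers count from the reactant at its lowest located minimum, at B3LYP-D3(BJ)/def2-SVP in the gas phase, with geometries and harmonic frequencies of that level; in this class one molecule passes through the saddle point. Added here is the change in zero-point energy, the energy that a molecule's vibrations keep even at absolute zero. The barrier goes from 28.7 kcal/mol in electronic energy to 25.9 kcal/mol with zero-point energy: by -2.8 kcal/mol. In the 113 reactions counted for this class the median correction is -2.7 kcal/mol, four in five from -3.0 kcal/mol to -2.5 kcal/mol. A margin of 0.3 kcal/mol around the electronic barrier less 2.7 kcal/mol took in at least four in five of these reactions: keep it for a further reaction. 28.7 kcal/mol less 2.7 kcal/mol leaves 26.0 kcal/mol; computed: 25.9 kcal/mol; the gap, 0.1 kcal/mol, lies inside the margin.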